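Two bonds have to break in `Clc1ccc([C:8]2=[CH:3][C@H:5]3O[C@@H:7]2[CH:6]=[CH:4]3)cc1>>Clc1ccc(-[c:8]2[cH:3][cH:5]o[cH:7]2)cc1.[CH:4]#[CH:6]`: C5-C4 and C7-C6. Neither side of the arrow needs a new link between atoms that were apart. What changes beyond those two breaks is the order of bonds already present: C5-C3 rises to a double bond, C8-C7 rises to a double bond, and C3-C8 drops to a single bond. C6-C4, drawn double on the left, ends as the triple bond of `C#C`. The oxygen stays on C5 and C7 and ends in the five-membered ring of `Clc1ccc(-[c:8]2[cH:3][cH:5]o[cH:7]2)cc1`, and the chlorophenyl group stays on C8.

As drawn, from left to right, this step is a retro-Diels-Alder loss of an alkyne from a 7-oxanorbornadiene to a furan.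

A sceptic wants three things settled before accepting any figure for this step. How high is the saddle point between these structures? In which kind of energy is that height given? And from which point is it counted?

Unless something else is named, an energy here is an electronic energy at ωB97M-V/def2-TZVP on geometries from B3LYP-D3(BJ)/def2-SVP in the gas phase, and a barrier is counted from the reactant at its lowest located minimum. On that footing, this step has a 41.7 kcal/mol barrier in electronic energy above the reactant at its lowest located minimum at ωB97M-V/def2-TZVP//B3LYP-D3(BJ)/def2-SVP in the gas phase.

A bare electronic energy leaves the vibrations out, so the next thing to ask is what each added term does to the figure. With zero-point energy included, the step has a 38.5 kcal/mol barrier in electronic energy with zero-point energy above the reactant at its lowest located minimum at ωB97M-V/def2-TZVP//B3LYP-D3(BJ)/def2-SVP in the gas phase. For enthalpy, the calculation has a 39.1 kcal/mol barrier in enthalpy above the reactant at its lowest located minimum at ωB97M-V/def2-TZVP//B3LYP-D3(BJ)/def2-SVP in the gas phase. Free energy comes next, and here the step shows a 37.9 kcal/mol barrier in free energy (harmonic, 1 atm) above the reactant at its lowest located minimum at ωB97M-V/def2-TZVP//B3LYP-D3(BJ)/def2-SVP in the gas phase.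

Does the standard state change that figure? At the other standard state, the step shows a 37.9 kcal/mol barrier in free energy (harmonic, 1 M) above the reactant at its lowest located minimum at ωB97M-V/def2-TZVP//B3LYP-D3(BJ)/def2-SVP in the gas phase.

What of the softest vibrations? The treatment of low modes after Grimme gives each vibration an entropy between that of a harmonic oscillator and that of a free rotor, nearer the rotor the softer the vibration, and it leaves zero-point energy and enthalpy harmonic. Treated in this way, the step has a 38.0 kcal/mol barrier in free energy (low modes after Grimme, 1 atm) above the reactant at its lowest located minimum at ωB97M-V/def2-TZVP//B3LYP-D3(BJ)/def2-SVP in the gas phase. The same treatment at the other standard state brings a 38.0 kcal/mol barrier in free energy (low modes after Grimme, 1 M) above the reactant at its lowest located minimum at ωB97M-V/def2-TZVP//B3LYP-D3(BJ)/def2-SVP in the gas phase.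

There remains the starting point of the count. One molecule stands on the left of the arrow, so there are no two partners and no complex between them to weigh. The minimum at the reactant end of the path is still a starting point of its own, and from it the climb comes out as a 41.7 kcal/mol barrier in electronic energy above the minimum at the reactant end of the path at ωB97M-V/def2-TZVP//B3LYP-D3(BJ)/def2-SVP in the gas phase.

Where does the step lead? The calculation reports a 13.2 kcal/mol reaction energy in electronic energy between the minima at the two ends of the path at ωB97M-V/def2-TZVP//B3LYP-D3(BJ)/def2-SVP in the gas phase. It also reports an 11.6 kcal/mol reaction energy in electronic energy between the minima at the two ends of the path at B3LYP-D3(BJ)/def2-SVP in the gas phase.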